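Let us put the two starting molecules on the board, `CCOC(=O)/[CH:1]=[CH:7]/[O:5][CH2:3][C:8]#[CH:6]` and `N#Cc1cccc(/[CH:1]=[CH:7]/[O:5][CH2:3][C:8]#[CH:6])c1`. In each, the double bond C1-C7 carries O5 on C7, O5 is bonded to the methylene carbon C3, C3 is bonded to the alkyne carbon C8, and the alkyne ends in C6. On C1 we see an ethoxycarbonyl group in the first molecule and a 3-cyanophenyl group in the second, and that is the one change. For the ester the reaction as drawn is `CCOC(=O)/[CH:1]=[CH:7]/[O:5][CH2:3][C:8]#[CH:6]>>CCOC(=O)[C@H:1]([CH:6]=[C:8]=[CH2:3])[CH:7]=[O:5]`. C1-C6 forms and O5-C3 breaks, while C7-O5 and C3-C8 rise to double bonds, C6-C8 drops from a triple to a double bond and C1-C7 drops to a single bond. The same bonds change in the aryl case. So the group we vary sits directly on an atom that gains a bond.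

From these structures the forecaster reasoned that the transition state would carry enolate-like character, with negative charge gathering on O5 and C1. The forecaster expected a group on C1 to lower the barrier by taking up that charge through direct conjugation. The forecaster thought that the ester group could pass it on to its carbonyl oxygen. It reasoned that the meta cyano group would act mainly inductively and that the ring would accept charge less well. The forecaster concluded that the ethoxycarbonyl member would have the lower barrier, by a clear margin.

Energies are given in electronic energy at ωB97M-V/def2-TZVP//B3LYP-D3(BJ)/def2-SVP in the gas phase, unless something else is named, and a barrier is counted from the reactant at its lowest located minimum. The blind forecast that the ethoxycarbonyl member would have the lower barrier does not hold: the barrier in electronic energy above the reactant at its lowest located minimum at ωB97M-V/def2-TZVP//B3LYP-D3(BJ)/def2-SVP in the gas phase for the 3-cyanophenyl member, 31.4 kcal/mol, is lower than that for the ethoxycarbonyl member, 34.7 kcal/mol. As for the margin, the blind forecast of 2.5 kcal/mol for the gap by which the ethoxycarbonyl member would lie below the other, both barriers taken in electronic energy above the reactant at its lowest located minimum at ωB97M-V/def2-TZVP//B3LYP-D3(BJ)/def2-SVP in the gas phase, came out 5.8 kcal/mol too large. Setting member against member, the barrier in electronic energy above the reactant at its lowest located minimum at ωB97M-V/def2-TZVP//B3LYP-D3(BJ)/def2-SVP in the gas phase of the 3-cyanophenyl member lies 3.3 kcal/mol below that of the ethoxycarbonyl member.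

Now we turn to the two transition states. We look at the forming bond C1-C6, then at the breaking bond O5-C3, then at the charges on the reacting atoms. The bond orders are of Wiberg's kind, in the IAO basis and the charges are IAO charges, at B3LYP-D3(BJ)/def2-SVP. The two members are about the same in the C1-C6 distance, the O5-C3 distance, the charge on O5, the charge on C3 and the charge on C6, all at the transition state. That leaves C1 itself, the carbon bearing the group we changed, and here the charge on C1 at the transition state of the ethoxycarbonyl member, -0.23 e, is more negative than that at the transition state of the 3-cyanophenyl member, -0.17 e. On the position along the path, the transition state is early in both members. At the end of the step, the reaction energy in electronic energy between the separate, relaxed molecules of the two sides at ωB97M-V/def2-TZVP//B3LYP-D3(BJ)/def2-SVP in the gas phase for the ethoxycarbonyl member, -15.7 kcal/mol, is higher than that for the 3-cyanophenyl member, -19.3 kcal/mol. Finally, at the level of the geometries themselves, the barrier in electronic energy above the reactant at its lowest located minimum at B3LYP-D3(BJ)/def2-SVP in the gas phase for the ethoxycarbonyl member, 30.2 kcal/mol, is higher than that for the 3-cyanophenyl member, 27.1 kcal/mol.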